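Question: how does the cyano group of `COC(=O)C#N` travel from the ester carbon to the carbonyl oxygen to give `C[O+]=[C-]OC#N`, and what does that cost?

Start with what the drawn structures show. In the labelled reactant `C[O:3][C:8](=[O:1])[C:2]#N` the carbon C8 carries three neighbours: the methoxy oxygen O3, the carbonyl oxygen O1 and the cyano carbon C2, which is triply bonded to nitrogen. In the labelled product `C[O+:3]=[C-:8][O:1][C:2]#N` the cyano carbon sits on O1, and C8 keeps only its two oxygen neighbours. Two bonds change as drawn. O1-C2 forms. C8-C2 breaks. C8, O1 and C2 are the reacting atoms, so the transition state holds a ring of three atoms. The methyl group on O3 stays where it is.

What would one expect from the structures alone? The forecaster reasoned that a product with a divalent carbon between two oxygens should lie high above an ordinary ester. It reasoned that such an uphill step should have a transition state resembling the product, so it expected a late one. The forecaster thought that the cyano group could leave readily and could hold negative charge on its carbon. It therefore expected the old bond to C8 to loosen before the new bond to O1 gained strength. The forecaster pictured a single saddle without an intermediate, so the path should run as one continuous stage. The forecaster argued that cleaving a carbon-carbon bond, giving up the carbonyl pi system and creating a carbene should cost more than ordinary ester chemistry, and it guessed a barrier on that basis.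

Now follow the path from the reactant end. Two conventions are needed: the level is B3LYP-D3(BJ)/def2-SVP in the gas phase and the energies are given in electronic energy, unless something else is named; a barrier is counted from the minimum at the reactant end of the path; by bond order is meant the Wiberg bond order in the IAO basis, by charge the IAO charge. The thing to look at near the start of the stretch is how close O1 already stands to the cyano carbon and what C8 still holds of it: at 3% of the stretch of the path in which the bonds change the electronic energy at B3LYP-D3(BJ)/def2-SVP in the gas phase is 72.9 kcal/mol above the minimum at the reactant end of the path, with O1-C2 at 1.72 Å (bond order 0.23), C8-C2 at 1.49 Å (1.00).

Where is the top of the path? For the three-membered ring of C8, O1 and C2 the calculation gives a barrier of 95.5 kcal/mol in electronic energy above the minimum at the reactant end of the path at B3LYP-D3(BJ)/def2-SVP in the gas phase. On the same geometries the second level gives a barrier of 94.7 kcal/mol in electronic energy above the minimum at the reactant end of the path at ωB97M-V/def2-TZVP//B3LYP-D3(BJ)/def2-SVP in the gas phase. On the height, the blind forecast of 58.0 kcal/mol for the barrier in electronic energy above the minimum at the reactant end of the path at B3LYP-D3(BJ)/def2-SVP in the gas phase came out 37.5 kcal/mol too low.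

How far have the bond changes come at that top? On the position, the blind forecast that the transition state would be late does not hold: judged by how far the bond changes have come, the transition state is central.

Do the two bonds change in one motion, and in which sequence? On the sequence, the forecast that C8-C2 would change before O1-C2 along the path does not hold: along the path C8-C2 lags behind O1-C2. On the course of the path, the forecast that the path would run in one stage holds: the path runs in one stage.

What remains is the product end of the stretch, where the question is what is left between C8 and the cyano carbon and what O1 now holds: at 94% of the stretch of the path in which the bonds change the electronic energy at B3LYP-D3(BJ)/def2-SVP in the gas phase is 78.8 kcal/mol above the minimum at the reactant end of the path, with O1-C2 at 1.32 Å (bond order 1.06), C8-C2 at 2.01 Å (0.09).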